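The two reactants are the aldehyde `C[CH:5]=[O:8]` and the four-membered cyclic ketone `CC1C[CH:6](C)[C:7]1=O`. In the aldehyde, C5 carries a methyl group and a hydrogen and is doubly bonded to O8. In the ketone, C7 is the carbonyl carbon of the ring, and its neighbour C6 is a ring carbon that bears a methyl group. The other neighbour of C7 in the ring also bears a methyl group and takes no part in the step. The product `CC1C[CH:6](C)[CH:5](C)[O:8][C:7]1=O` is a six-membered ring in which C5 and O8 stand between C6 and C7. Reading reactants against product, C5-C6 forms, C7-O8 forms and C6-C7 breaks. C5-O8 drops to a single bond. C7 keeps its own carbonyl oxygen, so the product contains an ester group inside the ring. The reacting atoms C5, C6, C7 and O8 form a ring of four atoms at the transition state.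

What would one expect from these structures alone? The forecaster reasoned that C7 is the best electrophile present (probably a mistake, as an aldehyde carbon such as C5 is normally more electrophilic than a ketone carbon) and that O8 is the only nucleophilic site of the aldehyde. The opening motion was therefore expected to be the attack of O8 on C7, which should push electron density into the ring. The forecaster thought that C6-C7 would let go only under that pressure, so C7-O8 should change before C6-C7. C6 was pictured as a carbanion-like centre that would then close onto C5. The forecaster inferred that the transition state should be central. It reasoned that the descent would pass a hidden plateau of separated charge ahead of the closure of C5-C6, so the path should run in two stages. The forecaster argued that no acid or base is at hand to polarise the carbonyl groups, and it expected the release of the small ring to repay the cost only in part. The barrier should therefore be very high for a step of this kind.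

Two conventions are needed to follow the path: energies are given in electronic energy at B3LYP-D3(BJ)/def2-SVP in the gas phase, unless something else is named, and a barrier is counted from the complex of the two partners, and bond orders are Wiberg bond orders in the IAO basis. The place to begin is the reactant end of the stretch, where the question is how the three bonds stand: at 1% of the stretch of the path in which the bonds change the electronic energy at B3LYP-D3(BJ)/def2-SVP in the gas phase is 25.2 kcal/mol above the complex of the two partners, with C5-C6 at 2.53 Å (bond order 0.03), C7-O8 at 2.24 Å (0.06), C6-C7 at 1.63 Å (0.87). The next thing to look at is the top of the profile and the same three bonds there: at 40% of that stretch the energy is 54.5 kcal/mol, with C5-C6 at 2.25 Å (bond order 0.29), C7-O8 at 1.86 Å (0.35), C6-C7 at 2.05 Å (0.41). That energy is the climb of the step, which the calculation gives as a barrier of 54.5 kcal/mol in electronic energy above the complex of the two partners at B3LYP-D3(BJ)/def2-SVP in the gas phase. A single-point energy on the same geometries yields a barrier of 56.4 kcal/mol in electronic energy above the complex of the two partners at ωB97M-V/def2-TZVP//B3LYP-D3(BJ)/def2-SVP in the gas phase. On the height, the blind forecast of 48.0 kcal/mol for the barrier in electronic energy above the complex of the two partners at B3LYP-D3(BJ)/def2-SVP in the gas phase came out 6.5 kcal/mol too low. Where does the top lie along the path? The transition state comes at 40% of the stretch of the path in which the bonds change. As for that position, the blind forecast that the transition state would be central does not hold: judged by how far the bond changes have come, the transition state is early. How do the bonds compare at the top? At the transition state, C6-C7 is further along than C7-O8, and C7-O8 and C5-C6 are about equally far along at the transition state. Concerning the sequence along the whole path, the blind forecast that C7-O8 would change before C6-C7 along the path has the numbers leaning against it: they put C6-C7 ahead, though not by enough on every measure for a firm call. The forecast that the path would run in two stages does not hold: the path has a single stage.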